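Which bonds have to be made here, and which have to lose order? You can take the labels straight from the reaction as drawn: `COC(=O)C[C:2]#[N+:5][S-:9].c1cc([CH:8]=[CH2:7])cs1>>COC(=O)C[C:2]1=[N:5][S:9][CH2:7][C@H:8]1c1ccsc1`. The step drawn here, read from left to right, is a 1,3-dipolar cycloaddition of a nitrile sulfide to an alkene.

Start with what has to be made: C2-C8 is one new bond and S9-C7 is the other. Does anything break outright? No. C2-N5 is drawn triple on the left and double on the right, and C8-C7 drops to a single bond.

Now, what are the two molecules? On the left you have the nitrile sulfide. Follow its chain from a methyl ester group through a methylene carbon to C2. That atom is triply bonded to N5, which carries a formal positive charge, and S9, bonded to N5, carries a formal negative charge. The partner is an alkene with two different ends. C7 is a bare methylene end, and C8 bears one hydrogen and a thiophene ring. The ring is attached through a carbon separated from the ring sulfur by one further carbon.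

Which end meets which atom? As drawn, S9 meets the methylene end C7, and C2 meets C8, the carbon with the thiophene ring.

What is new in the product? You now have a five-membered ring of C2, N5, S9, C7 and C8, and the formal charges are gone. C2 bears the ester side chain and its double bond to N5. C8 is a stereocentre, drawn as one configuration.

Counted from the complex of the two partners: electronic energies, gas phase, geometries from B3LYP-D3(BJ)/def2-SVP throughout. At B3LYP-D3(BJ)/def2-SVP the saddle point lies 0.8 kcal/mol below the separated molecules and above the complex to which they first bind, 13.5 kcal/mol below them: the barriers here count from that complex. The depth of the complex is no sharp number here: in a double-zeta basis close partners borrow each other's basis functions, and that lowers both the complex and the transition state by a few kcal/mol against the separated molecules. At B3LYP-D3(BJ)/def2-SVP this step's barrier is 12.7 kcal/mol, at B3LYP-D3(BJ)/def2-TZVP 13.3 kcal/mol: a move by +0.6 kcal/mol. Of its class 667 steps are computed alike: for them that move has a median of +0.7 kcal/mol, and eight of ten lie between +0.1 kcal/mol and +1.1 kcal/mol: this step lies inside that span. A next step of this class computed alike: its barrier at B3LYP-D3(BJ)/def2-SVP plus the class's median, give or take 0.6 kcal/mol, is what to expect at B3LYP-D3(BJ)/def2-TZVP: it held in eight of ten or more of these steps. For this step too the sum came within the allowance: 13.4 kcal/mol, 0.1 kcal/mol from its barrier at B3LYP-D3(BJ)/def2-TZVP; with nothing added the two barriers lie 0.6 kcal/mol apart; this step is one of the 667 steps counted.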